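Notes on this step, for later use. The forecaster saw the structures, the bonds that change, the level, the medium and what was asked, and it saw none of the calculated numbers. So I start from the same drawing: `C[c:8]1[n:7][n:5][cH:4][n:2][n:11]1.CC(C)(C)[C:1]#[CH:10]>>CC(C)(C)[C:1]1=[CH:10][C@@H:4]2[N:5]=[N:7][C@@:8]1(C)[N:11]=[N:2]2`. The step drawn here, read from left to right, is a Diels-Alder reaction of an azine with an alkyne. Partner A is `C[c:8]1[n:7][n:5][cH:4][n:2][n:11]1`, which bears N2, C4, N5, N7, C8 and N11, and partner B is `[CH:10]#[C:1]C(C)(C)C`, which bears C1 and C10.

Reading the drawing: partner A is a six-membered ring of four nitrogens and two carbons, with C4 and C8 opposite each other. C4 carries hydrogen and C8 carries a methyl group. In partner B, C1 carries the tert-butyl group and C10 carries hydrogen. Two bonds form, C8-C1 and C4-C10. In the product, C4 and C8 are joined through three bridges of two atoms each: C10 and C1, N5 and N7, N2 and N11. As drawn, N7-N5 and N11-N2 rise to double bonds, while C8-N11, C8-N7, N2-C4 and N5-C4 drop to single bonds and C1-C10 drops from a triple to a double bond.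

Now the forecaster's line of thought. The forecaster reasoned that C4 would be the more electrophilic ring carbon and that C10 would be the open end of the alkyne. C4-C10 should therefore be the shorter forming bond at the transition state. The methyl and tert-butyl groups would sit eclipsed across the other forming bond, so C8-C1 should be the longer one. The forecaster reasoned that an alkyne would be a poor partner for this ring and that joining two molecules would add an entropic cost. It concluded on a barrier from those two costs. The forecaster reasoned that the forming bonds would still be long at the saddle point, and it expected a central transition state.

On to the calculation, geometry before energy. It locates the saddle point with a single imaginary frequency of 484i cm-1. The optimised structure has C8-C1 measuring 2.54 Å at the transition state. The forecast of 2.42 Å for C8-C1 turned out 0.12 Å too short, which counts as a hit. The other new contact comes out as C4-C10 measuring 1.99 Å. The forecast of 2.20 Å for C4-C10 turned out 0.21 Å too long. For scale, the two new bonds end up as C8-C1 measuring 1.51 Å at the product end of the path and C4-C10 measuring 1.48 Å.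

Next question: how far have the bonds come at the saddle point? Charges are IAO charges and bond orders are Wiberg bond orders in the IAO basis, at B3LYP-D3(BJ)/def2-SVP. The new bonds show a bond order of 0.22 for C8-C1 at the transition state and a bond order of 0.42 for C4-C10. The two nitrogen links show a bond order of 1.59 for N11-N2 and a bond order of 1.58 for N7-N5. C8-C1 stands at 22% of its change in bond order, and C4-C10 stands at 40% of its change in bond order. On average the two forming bonds stand at 31% of their change in bond order. The blind forecast that the transition state would be central does not hold: the saddle point is early. The path runs in one stage, and along the path C8-C1 lags behind C4-C10. C4-C10 makes up 76% of the stretching of the two forming bonds in the imaginary mode.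

The orbitals of the separate partners come next. Partner B brings the HOMO of partner B at -7.3 eV at B3LYP-D3(BJ)/def2-SVP, and partner A brings the LUMO of partner A at -3.0 eV at B3LYP-D3(BJ)/def2-SVP. The gap from the HOMO of partner A to the LUMO of partner B at B3LYP-D3(BJ)/def2-SVP, 7.8 eV, is larger than the gap from the HOMO of partner B to the LUMO of partner A at B3LYP-D3(BJ)/def2-SVP, 4.3 eV.

Last comes the energy. Energies are given in free energy (low modes after Grimme, 1 M) at ωB97M-V/def2-TZVP//B3LYP-D3(BJ)/def2-SVP in the gas phase and a barrier is counted from the separated molecules, unless something else is named. The step as a whole comes with a reaction energy of -18.7 kcal/mol in free energy (low modes after Grimme, 1 M) between the separate, relaxed molecules of the two sides at ωB97M-V/def2-TZVP//B3LYP-D3(BJ)/def2-SVP in the gas phase. One check on the medium: at B3LYP-D3(BJ)/def2-SVP, in electronic energy, the SMD (solvation model based on density) continuum model of toluene in place of the gas phase raises the barrier, counted from the separated molecules, by 2.7 kcal/mol. Another: at B3LYP-D3(BJ)/def2-SVP, in electronic energy, the SMD (solvation model based on density) continuum model of acetonitrile in place of the gas phase raises the barrier, counted from the separated molecules, by 1.5 kcal/mol.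

Now the climb itself. On the geometries optimised at B3LYP-D3(BJ)/def2-SVP, the saddle point's and those of the minima on both sides, the barrier in free energy (low modes after Grimme, 1 M) above the separated molecules in the gas phase comes to 31.7 kcal/mol at B3LYP-D3(BJ)/def2-SVP, 31.4 kcal/mol at PBE0-D3(BJ)/def2-TZVP, 35.7 kcal/mol at ωB97X-D/6-311+G(d,p), 35.2 kcal/mol at ωB97X-D/def2-SVP and 36.8 kcal/mol at ωB97M-V/def2-TZVP. The blind forecast of 30.0 kcal/mol for the barrier in free energy (low modes after Grimme, 1 M) above the separated molecules at ωB97M-V/def2-TZVP//B3LYP-D3(BJ)/def2-SVP in the gas phase turned out 6.8 kcal/mol too low.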